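How close can someone get to the barrier and the transition state of this step with nothing but the structures to reason from?

Let us begin with what the forecaster had. The forecaster could see the structures, the bonds that change, the level and the medium, and it could see no number of the calculation. The reaction is drawn like this: `[CH3:1][OH:7].C[C@H](c1ccc(Br)cc1)[CH:6]=[O:4]>>[CH2:1]=[O:7].C[C@H](c1ccc(Br)cc1)[CH2:6][OH:4]`.

The step drawn here, read from left to right, is an uncatalysed transfer of two hydrogens from an alcohol to a carbonyl group.

Partner A is `[CH3:1][OH:7]`, which bears C1, H1, O7 and H7, and partner B is `C[C@@H]([CH:6]=[O:4])c1ccc(Br)cc1`, which bears O4 and C6. Read the drawing slowly. Partner A has a single carbon, and partner B has a methyl group and a bromophenyl ring on the carbon next to C6. H1 leaves C1 for C6, and H7 leaves O7 for O4. Two bonds form and two break, all within this one drawn step. C1-O7 rises to a double bond, and C6-O4 drops to a single bond.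

Now follow the forecaster's thinking. The forecaster reasoned that nothing in the step carried a charge. It reasoned that no metal was there to organise the two molecules. The forecaster concluded that both hydrogens would have to move in concert around a cycle. The hydrogen passing between the two carbons should get little electrostatic help, and the proton transfer would have to keep pace. The forecaster judged that such a transfer would be intrinsically costly. It then compared the two carbonyl groups. The new carbonyl group on C1 should be the poorer of the two, since it would carry no alkyl group. The step should therefore be endothermic. The forecaster inferred that an endothermic transfer would have a late transition state. It expected H1-C6 to be fairly short at that point. It also expected O7-H7 to be noticeably stretched. The forecaster judged that the lack of catalysis would add to the barrier.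

Now let us open the calculation and take things one at a time. Look at the saddle point, which has a single imaginary frequency of 1513i cm-1. The path runs in one stage.

Take the new bond at the carbonyl carbon. The optimised saddle point has H1-C6 measuring 1.34 Å at the transition state. The forecast of 1.35 Å for H1-C6 was 0.01 Å too long, which counts as a hit. The same bond ends with H1-C6 measuring 1.11 Å at the product end of the path.

Then take the bond that H1 gives up. The path opens with H1-C1 measuring 1.11 Å at the reactant end of the path, and the saddle point has H1-C1 measuring 1.36 Å at the transition state.

Move across to the oxygen side of the cycle. Here the path opens with O7-H7 measuring 0.97 Å at the reactant end of the path, and the saddle point has O7-H7 measuring 1.19 Å at the transition state. The forecast of 1.20 Å for O7-H7 was 0.01 Å too long, which counts as a hit. The hydrogen arriving at the carbonyl oxygen gives H7-O4 measuring 1.19 Å, and the path closes with H7-O4 measuring 0.97 Å at the product end of the path.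

Lengths are one measure, and now we need a second one. The bond orders are of Wiberg's kind, in the IAO basis and the charges are IAO charges, at B3LYP-D3(BJ)/def2-SVP. The bond order of H1-C6 at the transition state, 0.47, and that of H7-O4, 0.44, are about the same. The bond order of H1-C1 at the transition state, 0.46, and that of O7-H7, 0.44, are about the same. The two carbon-oxygen bonds stand at C1-O7 with a bond order of 1.35 at the transition state and C6-O4 with a bond order of 1.31.

How far has the whole change come at the saddle point? The four forming and breaking bonds have made 51% of their change in bond order on average. H1-C6, H7-O4, H1-C1 and O7-H7 are about equally far along at the transition state. The blind forecast that the transition state would be late does not hold: the saddle point is central.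

Charge is the next thing to follow. Partner A has given up 0.21 e of charge at the transition state, and partner B has taken up 0.21 e of charge at the transition state. Atom by atom, the carbonyl carbon carries 0.28 e on C6 at the reactant end of the path and 0.14 e on C6 at the transition state. The carbonyl oxygen carries -0.36 e on O4 at the reactant end of the path and -0.48 e on O4 at the transition state.

Turn also to the frontier orbitals of the two molecules. The gap from the HOMO of partner B to the LUMO of partner A at B3LYP-D3(BJ)/def2-SVP, 8.0 eV, is larger than the gap from the HOMO of partner A to the LUMO of partner B at B3LYP-D3(BJ)/def2-SVP, 6.3 eV.

That leaves the question of energy, which you asked about at the start. The level is ωB97M-V/def2-TZVP//B3LYP-D3(BJ)/def2-SVP in the gas phase and the energies are given in electronic energy, unless something else is named; a barrier is counted from the complex of the two partners. For the step as a whole, the calculation assigns a reaction energy in electronic energy between the minima at the two ends of the path at ωB97M-V/def2-TZVP//B3LYP-D3(BJ)/def2-SVP in the gas phase that comes to 2.2 kcal/mol.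

And how high is the climb? Keeping the structures of the saddle point and of the minima on both sides as B3LYP-D3(BJ)/def2-SVP gave them, the barrier in electronic energy above the complex of the two partners in the gas phase is 30.0 kcal/mol at B3LYP-D3(BJ)/def2-SVP, 32.7 kcal/mol at B3LYP-D3(BJ)/def2-TZVP, 34.1 kcal/mol at M06-2X/def2-TZVP, 27.1 kcal/mol at PBE0-D3(BJ)/def2-SVP and 36.2 kcal/mol at ωB97M-V/def2-TZVP. The blind forecast of 40.0 kcal/mol for the barrier in electronic energy above the complex of the two partners at ωB97M-V/def2-TZVP//B3LYP-D3(BJ)/def2-SVP in the gas phase was 3.8 kcal/mol too high.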